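Notes to self, one step, read straight off the drawing. On the diazo side, `CN(C)C(=O)[CH:8]=[N+:6]=[N-:1]`, C8 carries one hydrogen and the dimethylamide group, attached through its carbonyl carbon; C8 is double-bonded to N6, which is double-bonded to the end nitrogen N1. On the alkene side, `C[C:5]1=[CH:4]C1`, a three-membered carbon ring holds the double bond C5-C4: C5 carries a methyl group, C4 carries one hydrogen, and a ring methylene links the two. The product side is a single molecule, `CN(C)C(=O)[C@H:8]1[N:6]=[N:1][C@@H:4]2C[C@:5]12C`. As drawn, from left to right, this step is a 1,3-dipolar cycloaddition of a diazo compound to an alkene. Two bonds are new in the product: C8-C5 and N1-C4. C8-N6 drops to a single bond, and C5-C4 drops to a single bond. The formal charges of the diazo group, plus on N6 and minus on N1, are gone from the product. The new ring has five members, C8, N6, N1, C4 and C5, and it shares the bond C5-C4 with the three-membered ring. C5 now has four carbon neighbours: the methyl carbon, the ring methylene carbon, C4 and C8. The product is drawn with three stereocentres, at C8, C4 and C5. The energies are electronic, in the gas phase; the geometries come from B3LYP-D3(BJ)/def2-SVP and stay the same at both levels; each reaction energy is taken between the separate, relaxed molecules of the two sides. This step's reaction energy is -51.0 kcal/mol at B3LYP-D3(BJ)/def2-SVP and -45.4 kcal/mol at B3LYP-D3(BJ)/def2-TZVP: a shift of +5.6 kcal/mol. In this class, with 719 steps counted, the same change of level shifts the reaction energy by +4.7 kcal/mol in the median, by +3.8 kcal/mol to +6.3 kcal/mol in eight of ten; among those counted, this step lies inside that span. As to a further step of the class, the class's rule gives that step's reaction energy at B3LYP-D3(BJ)/def2-TZVP as the one at B3LYP-D3(BJ)/def2-SVP plus 4.7 kcal/mol, usually to within 1.6 kcal/mol (how far that span reaches from its median); such a margin covers the move from one level to the other and says nothing of the error left at the second. Worked on this step, -51.0 kcal/mol plus 4.7 kcal/mol makes -46.3 kcal/mol; the calculation at B3LYP-D3(BJ)/def2-TZVP has -45.4 kcal/mol, 0.9 kcal/mol away, inside the margin.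

How often such an estimate holds was counted on some computed cases of the class; for further cases it may hold less often.

With the geometries unchanged, a better level, ωB97M-V/def2-TZVP, gives this step a reaction energy of -55.6 kcal/mol.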